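Start with the ring of six atoms in which the bonds change, and read it off the drawing: `C/[CH:4]=[CH:8]/[CH:7]=[CH2:5].O=C(C1CC1)[CH:2]=[CH2:1]>>C[C@H:4]1[CH:8]=[CH:7][CH2:5][CH2:1][C@@H:2]1C(=O)C1CC1`. As drawn, from left to right, this step is a Diels-Alder reaction.

Follow the ring around: C1, C2, C4, C8, C7, C5, and back to C1. On the left, C4 carries the methyl group and C2 carries the carbonyl group with its cyclopropyl ring. Two bonds form, C5-C1 and C4-C2. C1-C2 drops to a single bond, C5-C7 drops to a single bond, C8-C4 drops to a single bond, and C7-C8 rises to a double bond. The transition state is exo, with the carbonyl group s-cis to the reacting C1-C2 double bond.

Your questions now: how high is the barrier of this step? From which starting point is it counted? And how far does the number move when the level of theory or the surrounding medium changes? Let us take them in turn.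

Here the level is ωB97M-V/def2-TZVP//B3LYP-D3(BJ)/def2-SVP in the gas phase, energies are told in electronic energy and a barrier is measured from the separated molecules, save where something else is named. For the climb to the saddle point, the calculation gives a barrier that comes to 15.3 kcal/mol above the separated molecules, in electronic energy at ωB97M-V/def2-TZVP//B3LYP-D3(BJ)/def2-SVP in the gas phase.

Where does that count begin? At the separated molecules. The two partners also form a complex, and that complex is the minimum at the reactant end of the path. Count from this minimum and you have a barrier that comes to 17.1 kcal/mol above the complex of the two partners, in electronic energy at ωB97M-V/def2-TZVP//B3LYP-D3(BJ)/def2-SVP in the gas phase. How far apart do the two zeros lie? Take the level that produced the geometries. Counted from the complex of the two partners the barrier in electronic energy at B3LYP-D3(BJ)/def2-SVP in the gas phase is 3.5 kcal/mol higher than counted from the separated molecules. Keep basis-set superposition in mind: with a double-zeta basis, partners that sit close use each other's basis functions, so the complex and the saddle point both come out a few kcal/mol too low relative to the separated molecules.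

Now keep every structure as it stands and change only the way the energy is worked out. What does each level give? Keeping the structures of the saddle point and of the minima on both sides as B3LYP-D3(BJ)/def2-SVP gave them, the barrier in electronic energy above the separated molecules in the gas phase is 8.2 kcal/mol at B3LYP-D3(BJ)/def2-SVP, 7.5 kcal/mol at B3LYP-D3(BJ)/6-31G(d), 11.7 kcal/mol at B3LYP-D3(BJ)/def2-TZVP, 6.2 kcal/mol at PBE0-D3(BJ)/def2-SVP and 15.3 kcal/mol at ωB97M-V/def2-TZVP. And how far does each one move from the level of the geometries? Each shift is a comparison with the first value in that series. Set against B3LYP-D3(BJ)/def2-SVP, B3LYP-D3(BJ)/6-31G(d)//B3LYP-D3(BJ)/def2-SVP moves the barrier, counted from the separated molecules, by 0.7 kcal/mol: the two values count as about the same; both barriers are in electronic energy in the gas phase. Next, set against B3LYP-D3(BJ)/def2-SVP, B3LYP-D3(BJ)/def2-TZVP//B3LYP-D3(BJ)/def2-SVP raises the barrier, counted from the separated molecules, by 3.5 kcal/mol; both barriers are in electronic energy in the gas phase. Then, set against B3LYP-D3(BJ)/def2-SVP, PBE0-D3(BJ)/def2-SVP//B3LYP-D3(BJ)/def2-SVP lowers the barrier, counted from the separated molecules, by 2.0 kcal/mol; both barriers are in electronic energy in the gas phase.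

One thing remains on the barrier: the surroundings of the molecules. Put a continuum around them: how far does the count move? Going from the gas phase to a conductor-like polarizable continuum model of acetonitrile at B3LYP-D3(BJ)/def2-SVP, in electronic energy, moves the barrier, counted from the separated molecules, by 0.8 kcal/mol: the two values count as about the same. Next, going from the gas phase to the SMD (solvation model based on density) continuum model of acetonitrile at B3LYP-D3(BJ)/def2-SVP, in electronic energy, moves the barrier, counted from the separated molecules, by 0.9 kcal/mol: the two values count as about the same. Then, going from the gas phase to a conductor-like polarizable continuum model of toluene at B3LYP-D3(BJ)/def2-SVP, in electronic energy, moves the barrier, counted from the separated molecules, by 0.5 kcal/mol: the two values count as about the same. Finally, going from the gas phase to the SMD (solvation model based on density) continuum model of toluene at B3LYP-D3(BJ)/def2-SVP, in electronic energy, moves the barrier, counted from the separated molecules, by 0.9 kcal/mol: the two values count as about the same.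

Where does the step lead? The path ends in `C[C@H]1C=CCC[C@@H]1C(=O)C1CC1`, with the new six-membered ring closed. The step shows a -34.3 kcal/mol reaction energy between the minima at the two ends of the path, in electronic energy at B3LYP-D3(BJ)/def2-SVP in the gas phase. The step has a -38.1 kcal/mol reaction energy between the minima at the two ends of the path, in electronic energy at ωB97M-V/def2-TZVP//B3LYP-D3(BJ)/def2-SVP in the gas phase.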